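Student: The step is `C/C(C(=O)N(C)C)=[C:4]1/[CH2:5][C:9](=O)[O:1]1>>CC(C(=O)N(C)C)=[C:4]=[CH2:5].O=[C:9]=[O:1]`. The step drawn here, read from left to right, is a loss of carbon dioxide from a 4-alkylidene beta-lactone to an allene. Which bonds have to break, which are new, and what stands on each side?

Tutor: Two bonds have to break, C5-C9 and O1-C4, and no bond forms between atoms that were apart in the reactant. Two bonds already present change their character: C5-C4 rises to a double bond, and C9-O1 rises to a double bond.

On the left stands one molecule, `C/C(C(=O)N(C)C)=[C:4]1/[CH2:5][C:9](=O)[O:1]1`. It is built on a four-membered ring of three carbons and one oxygen. In that ring O1 stands between C4 and C9, and the methylene carbon C5 stands between C4 and C9 on the other side. C9 is the carbonyl carbon of the lactone, with its second oxygen outside the ring. C4 carries the exocyclic double bond, and the far carbon of that double bond bears a methyl group and a dimethylamide group.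

On the right stand two molecules. The first is the allene `CC(C(=O)N(C)C)=[C:4]=[CH2:5]`, in which C4 is the central carbon and C5 is the methylene end. The second is carbon dioxide, `O=[C:9]=[O:1]`, in which C9 is the central carbon, O1 is one of its two oxygens, and the former carbonyl oxygen is the other.

Both reaction energies are differences between the separate, relaxed molecules of the two sides, product side less reactant side; geometries, harmonic frequencies and energies are all computed at B3LYP-D3(BJ)/def2-SVP in the gas phase; the class is one in which one molecule becomes two; each species counts as an ideal gas at 1 atm, 298.15 K. This step has an electronic reaction energy of 0.5 kcal/mol; in free energy it stands at -13.6 kcal/mol: a correction of -14.1 kcal/mol. One molecule ends as two, so vibration has turned into free motion: the entropy term alone comes to -12.0 kcal/mol; the rest of the correction, -2.1 kcal/mol, is zero-point energy and thermal enthalpy. Across all classes, over 8,144 computed steps in which one molecule becomes two (none larger than 24 non-hydrogen atoms), around a median of -15.1 kcal/mol, four in five of the corrections lie from -17.1 kcal/mol to -13.3 kcal/mol; so a step of no known class is estimated by its electronic reaction energy less 15.1 kcal/mol, with 2.0 kcal/mol as the margin. The margin is too narrow for some kinds of splitting, though, which take off about 18 kcal/mol. Counting this class alone, 60 steps give a median correction of -14.1 kcal/mol, four in five between -14.3 kcal/mol and -13.6 kcal/mol; the step told here stands inside that range. The class's rule gives a further step's reaction energy in free energy as its electronic reaction energy less 14.1 kcal/mol, give or take 0.5 kcal/mol, that range's farthest reach from its median; such a margin covers the correction alone and says nothing of how accurate either reaction energy is. Worked on this step, the rule by the count of molecules gives -14.6 kcal/mol; computed: -13.6 kcal/mol; 1.0 kcal/mol apart, inside the count's margin of 2.0 kcal/mol. The class's rule on this step: 0.5 kcal/mol less 14.1 kcal/mol gives -13.6 kcal/mol, which is the computed value to the tenth; here the class's rule comes nearer.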